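`COC(=O)C[N+:4]([B-:9](F)(F)[CH2:5][CH:7]=[CH2:3])=[CH2:2]`

What does putting an isopropyl group in place of the (methoxycarbonyl)methyl group on N4 do to the barrier of the step drawn below, and to its transition state? The (methoxycarbonyl)methyl member runs as `COC(=O)C[N+:4]([B-:9](F)(F)[CH2:5][CH:7]=[CH2:3])=[CH2:2]>>COC(=O)C[N:4]([B:9](F)F)[CH2:2][CH2:3][CH:7]=[CH2:5]`, and the isopropyl member starts from `[CH2:3]=[CH:7][CH2:5][B-:9](F)(F)[N+:4](=[CH2:2])C(C)C`, with that one group changed and nothing else. Reading the drawing, C3-C2 forms and C5-B9 breaks, while C3-C7 drops to a single bond and C7-C5 rises to a double bond. N4-C2 drops to a single bond as well. In each product B9 keeps its two fluorine atoms and stays on N4, and the carbon chain from C2 ends at C5. The varied group stands on N4, an atom that neither gains nor loses a neighbour. N4 is bonded to C2, which gains a bond, and to B9, which loses one. The change therefore sits next to both reacting ends.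

Two questions are open. Does the change reach the barrier? And at the transition state, does it reach C5-B9, C3-C2 or both?

Here the level is ωB97M-V/def2-TZVP//B3LYP-D3(BJ)/def2-SVP in the gas phase, energies are told in electronic energy and a barrier is measured from the reactant at its lowest located minimum, save where something else is named. The members are compared by their boat transition states, and the chair ones are left out. The calculation finds that going from the (methoxycarbonyl)methyl member to the isopropyl member raises the barrier in electronic energy above the reactant at its lowest located minimum at ωB97M-V/def2-TZVP//B3LYP-D3(BJ)/def2-SVP in the gas phase by 3.1 kcal/mol, from 13.7 kcal/mol to 16.8 kcal/mol.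

Now to the saddle point of each member, and to C5-B9, the bond at B9. How long is it there? In the optimised structures, C5-B9 at the transition state of the (methoxycarbonyl)methyl member, 1.88 Å, is shorter than that bond at the transition state of the isopropyl member, 1.95 Å. Bond orders are Wiberg bond orders in the IAO basis, at B3LYP-D3(BJ)/def2-SVP. How much of its change has this bond made by then? Computed, the share of its change in bond order that C5-B9 has made at the transition state of the (methoxycarbonyl)methyl member, 37%, is smaller than that at the transition state of the isopropyl member, 43%.

C3-C2 is next, the bond forming at C2, the other neighbour of N4. For this bond, the two members are about the same in the C3-C2 distance and the share of its change in bond order that C3-C2 has made, all at the transition state. And within the isopropyl member, how do the two bonds stand to each other? C3-C2 and C5-B9 are about equally far along at the transition state of the isopropyl member.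

Where does the step end in each member? The reaction energy in electronic energy between the reactant and the product, each at its lowest located minimum at ωB97M-V/def2-TZVP//B3LYP-D3(BJ)/def2-SVP in the gas phase for the (methoxycarbonyl)methyl member, -27.6 kcal/mol, is lower than that for the isopropyl member, -25.1 kcal/mol. Beside the barriers above stands a second pair: the barrier in electronic energy above the reactant at its lowest located minimum at B3LYP-D3(BJ)/def2-SVP in the gas phase for the (methoxycarbonyl)methyl member, 10.6 kcal/mol, is lower than that for the isopropyl member, 12.5 kcal/mol.

Does the C5-B9 distance at the transition state go along with the barrier here?

In this pair the lower barrier in electronic energy above the reactant at its lowest located minimum at ωB97M-V/def2-TZVP//B3LYP-D3(BJ)/def2-SVP in the gas phase goes with the shorter C5-B9 distance at the transition state.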